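`CN(C)C(=O)[CH:6]=[N+:7]=[N-:4].C[C:9]1=[CH:1]C1`

Two bonds, C6-C9 and N4-C1, have to be made in the step `CN(C)C(=O)[CH:6]=[N+:7]=[N-:4].C[C:9]1=[CH:1]C1>>CN(C)C(=O)[C@H:6]1[N:7]=[N:4][C@@H:1]2C[C@:9]12C`, and none has to be broken outright: C6-N7 and C9-C1 each drop to a single bond. The diazo compound `CN(C)C(=O)[CH:6]=[N+:7]=[N-:4]` brings a chain of three atoms. C6 stands at one end and carries one hydrogen and the dimethylamide group, joined through the carbonyl carbon; N7 in the middle bears the formal positive charge; N4 at the other end bears the formal negative charge. The cyclopropene `C[C:9]1=[CH:1]C1` brings two atoms, the carbons of its double bond. C9 carries the methyl group, C1 carries one hydrogen, and a methylene carbon closes the three-membered ring. Each end of the chain needs one of these two carbons: C6 takes C9 and N4 takes C1, so the carbon with the methyl group ends up bonded to the carbon with the dimethylamide group. N7-N4 is drawn as a double bond on both sides of the arrow, and the formal charges on N7 and N4 are absent from the product. That product, `CN(C)C(=O)[C@H:6]1[N:7]=[N:4][C@@H:1]2C[C@:9]12C`, is bicyclic. C6, N7, N4, C1 and C9 make up a five-membered ring, and C1 and C9 are shared with the three-membered ring, which keeps its methylene carbon. C9 now has four carbon neighbours: the methyl carbon, the methylene carbon, C1 and C6. C6, C1 and C9 are all drawn as stereocentres. The dimethylamide group takes no part in the bond changes; its carbonyl and its two methyl groups on nitrogen appear unchanged in the product. In the transition state of the step the amide carbonyl group is s-trans to the reacting C6-N7 double bond, and at this saddle point the reacting atoms form a ring of five atoms. How high is the barrier to reach it? Energies are electronic, at B3LYP-D3(BJ)/def2-SVP; the barrier is counted from the complex of the two partners; each number in a solvent rests on single points at the gas-phase geometries and is set against the gas phase; 0.5 kcal/mol or less counts as about the same. The calculation arrives at a barrier of 16.0 kcal/mol in the gas phase. Acetonitrile lowers the barrier by 0.2 kcal/mol in the conductor-like model and lowers it by 0.3 kcal/mol in SMD: both count as about the same as in the gas phase. Toluene lowers the barrier by 0.1 kcal/mol in the conductor-like model and lowers it by 0.2 kcal/mol in SMD: both count as about the same as in the gas phase. Between the two solvents in the conductor-like model the barrier differs by 0.1 kcal/mol, which counts as about the same. By charge is meant the IAO charge. The labelled atoms are C6, N7 and N4 of the diazo chain and C9 and C1 of the ring double bond; at them C6-C9 and N4-C1 form, C6-N7 and C9-C1 drop to single bonds, and N7-N4 is drawn double on both sides. At the transition state the labelled atoms bear 0.25 e less charge, signs aside, than at the reactant end of the path. Of every 100 steps computed alike whose labelled atoms bear over 0.10 e less charge, signs aside, at the transition state, acetonitrile in the conductor-like model lowers the barrier in 31, leaves it about the same in 36 and raises it in 33: this step is one of the 36 with about the same barrier; in SMD acetonitrile leaves this step's barrier about the same.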